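Question: which number is the barrier of the step `[Cl:4][c:2]1c(C(C)C)nn(C)c1C(=O)NCc1ccc(cc1)C(C)(C)C.[c:3]1([O-:5])ccccc1>>c1ccc[c:3](c1)[O:5][c:2]1c(nn(C)c1C(NCc1ccc(cc1)C(C)(C)C)=O)C(C)C.[Cl-:4]`?

Answer: one bond forms and one breaks as drawn. C2-O5 forms, joining the phenoxide oxygen O5 to the ring carbon C2, and C2-Cl4 breaks, releasing Cl4 as chloride. In the substrate C2 carries Cl4; in the product it carries O5, which remains bonded to C3 of the phenyl ring. The amide group and the isopropyl group stand on the two ring carbons beside C2. In kind, the step is an attack by an anion at an aromatic carbon that bears a halogen.

Three questions are open. How high is the saddle point above the isolated molecules? What does that height become when the kind of energy changes? What happens to the number when the zero moves?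

Here the scale is gas-phase electronic energy, from the separated molecules, except where stated. The source of both energies and geometries is OrbMol v2, a neural network potential. The step then has a 5.9 kcal/mol barrier above the separate molecules, in electronic energy. The barrier comes from one initial conformer.

The treatment of low modes after Grimme gives each vibration an entropy between that of a harmonic oscillator and that of a free rotor, and the softer the vibration, the closer to the rotor, while zero-point energy and enthalpy stay harmonic. Free energy (298 K and 1 atm, Grimme's treatment of low modes) in place of electronic energy raises the barrier counted from the separated molecules by 13.6 kcal/mol. The step in that kind of energy has a 19.5 kcal/mol barrier above the isolated molecules, in free energy.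

The second choice concerns the zero. The substrate and the phenoxide form a minimum with each other, and a barrier can be counted from that minimum as well as from the separate molecules. The electronic barrier is 29.8 kcal/mol higher from the complex of the two partners than from the isolated molecules. The step measured this way has a 35.7 kcal/mol barrier above the complex of the two partners, in electronic energy. In free energy it has a 35.4 kcal/mol barrier above the two partners' complex, in free energy.

What lies on the product side, with the new C2-O5 bond and chloride? This step has a reaction energy of -17.5 kcal/mol from the first minimum to the last, with the products together as one complex (a count from the complex of the reactants, not from the separated molecules), in electronic energy. The potential imitates ωB97M-V with def2-TZVPD. A correction fitted to DFT on related steps lowered the energy of the saddle point by three tenths of a kcal/mol. Not drawn is a hydrogen bond at the start, from a hydrogen on nitrogen of the substrate to O5.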